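The bonds to be made and broken are read from the labelled atoms of the drawn step, `[CH:6]#[N+:8][S-:1].C/[CH:3]=[N:2]/c1ccc(Cl)cc1>>C[C@@H:3]1[S:1][N:8]=[CH:6][N:2]1c1ccc(Cl)cc1`. The step drawn here, read from left to right, is a 1,3-dipolar cycloaddition of a nitrile sulfide to an imine. The nitrile sulfide, `[CH:6]#[N+:8][S-:1]`, is a chain of three heavy atoms: C6 has a triple bond to N8, N8 has a formal positive charge, and S1 at the other end has a formal negative charge. The imine, `C/[CH:3]=[N:2]/c1ccc(Cl)cc1`, has a double bond between C3 and N2. The product, `C[C@@H:3]1[S:1][N:8]=[CH:6][N:2]1c1ccc(Cl)cc1`, is one molecule with a five-membered ring of S1, N8, C6, N2 and C3, and it carries no formal charge. Two bonds form: C6-N2 joins the nitrile carbon to the imine nitrogen, and S1-C3 joins the sulfur to the imine carbon. No drawn bond breaks outright. The N2-C3 double bond drops to a single bond, and C6-N8, a triple bond on the left, stands as a double bond in the ring. Of the reacting atoms, C6 bears a hydrogen, C3 bears a methyl group and a hydrogen, and N2 bears a phenyl ring with a chlorine para to N2. The imine is drawn with the methyl group and the aryl ring trans across its double bond. C3 is a stereocentre in the product, drawn as one configuration. A single level serves throughout, B3LYP-D3(BJ)/def2-SVP in the gas phase, for geometries and harmonic frequencies too; throughout this class two molecules become one; each reaction energy is the difference between the separate, relaxed molecules of the two sides: what the product side has, less what the reactant side has; 298.15 K, every species an ideal gas at 1 atm. The electronic reaction energy of this step, -44.0 kcal/mol, becomes -27.2 kcal/mol in free energy: the correction amounts to +16.8 kcal/mol. +13.3 kcal/mol is the entropy term by itself: two freely moving molecules have become one, which trades translation and rotation for vibration; the remaining +3.5 kcal/mol of the correction comes from zero-point energy and thermal enthalpy. Taking every class together, over 22,021 computed steps in which two molecules become one, none larger than 28 non-hydrogen atoms, the median correction is +18.1 kcal/mol, four in five from +16.1 kcal/mol to +19.7 kcal/mol; without a class to go by, the estimate is the electronic reaction energy plus 18.1 kcal/mol, give or take 2.0 kcal/mol. The margin is too narrow for some kinds of joining, though, whose correction is only about 15 kcal/mol. Narrowed to this class (69 counted steps) the median correction is +17.5 kcal/mol and four in five fall between +15.9 kcal/mol and +18.8 kcal/mol; the step told here stands inside that range. To estimate the reaction energy in free energy of a further step of this class, add 17.5 kcal/mol to its electronic reaction energy and allow 1.6 kcal/mol, that range's farthest reach from its median; a margin here is on the correction alone, not on the reaction energy's own accuracy. For this step the coarser estimate is -25.9 kcal/mol, the computed value -27.2 kcal/mol: 1.3 kcal/mol away, inside the coarser rule's margin of 2.0 kcal/mol. The class's rule, worked likewise: -44.0 kcal/mol plus 17.5 kcal/mol gives -26.5 kcal/mol, 0.7 kcal/mol from the computed -27.2 kcal/mol, inside the class's margin of 1.6 kcal/mol; here the class's rule comes nearer.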